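On first sight of `c1cc(Cl)ccc1C(=O)c1cc(C#N)c([nH]c1[C@@](OCC(F)(F)F)([NH2+:4]CCC)[O-:2])=O.[nH:8]1[c:1](=[O:10])cccc1>>CCC[NH:4][C@@]([OH:2])(c1c(C(=O)c2ccc(cc2)Cl)cc(c([nH]1)=O)C#N)OCC(F)(F)F.[OH:10][c:1]1cccc[n:8]1`, the eye goes to the two formal charges of the substrate, the positive one on N4 and the negative one on O2. As drawn, the step is a proton relay via 2-pyridone that turns a zwitterionic tetrahedral adduct into the neutral one. The tetrahedral carbon of the substrate bears O2, N4, the trifluoroethoxy group and a pyridone ring with a cyano group and a chlorobenzoyl group. N4 carries the propyl chain and H4. In the second reactant, N8 carries H8 and C1 carries the carbonyl oxygen O10. O2-H8 and H4-O10 form, and N4-H4 and N8-H8 break. In the products, the former H8 sits on O2, N4 is neutral, and the former pyridone is a hydroxypyridine with the former H4 on O10.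

The forecaster reasoned that in the gas phase these separated charges would be poorly stabilised. Neutralising them should release a great deal of energy, even with the cost of the shuttle's tautomer change. The trifluoroethoxy group and the electron-poor ring should temper the basicity of O2 somewhat, but O2 should remain a strong acceptor of a close contact. Short, strong contacts should be in place at both sites in the reactant. A strongly exothermic transfer in so tight a cyclic arrangement should be eased, and the forecaster judged the barrier from that.

The forecaster argued that O10 would be a weak base until the ring nitrogen lost its proton. H8 should therefore move toward O2 first, and that motion should build up the basicity of O10. N8-H8 should thus be clearly stretched at the transition state. H4 should remain mainly on N4. The forecaster pictured H4-O10 as a tight, strong contact rather than a formed bond.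

Energies and geometries stem from a neural network potential named OrbMol v2. The zero is the minimum on the reactant side, with gas-phase electronic energy; at the reactant end the molecules lie together as one complex. The height of this step comes out as a barrier of 7.3 kcal/mol. The blind forecast of 4.0 kcal/mol for the barrier ended up 3.3 kcal/mol too low. Next comes a 2.5 kcal/mol reaction energy between the minima at either end, with the products together as one complex. At this level the step is uphill between these minima, so the guess of a strongly exothermic transfer did not hold. A single conformer and arrangement of the partners was followed, and a lower one may exist.

The remaining questions concern the four bonds to the two protons. The bond orders are Wiberg's, from GFN2-xTB. For H8 the two values are an N8-H8 bond order of 0.58 at the transition state and an O2-H8 bond order of 0.30. For H4 the counterparts are an N4-H4 bond order of 0.24 and an H4-O10 bond order of 0.61. The guesses that H8 would move first and that H4 would remain mainly on N4 therefore did not hold. The carbon-oxygen bond of the pyridone shows an O10-C1 bond order of 1.26.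

The distances give the same picture in ångström. The reactant holds H8 on N8, with an N8-H8 length of 1.04 Å at the path's reactant end, and the saddle point shows an N8-H8 distance of 1.17 Å in the transition structure. The forecast of 1.25 Å for N8-H8 ended up 0.08 Å too long. The new partner of H8 appears at the saddle point with O2-H8 of length 1.34 Å at the transition state, set beside O2-H8 measuring 1.01 Å at the product end. On the other proton, the reactant has N4-H4 of length 1.05 Å at the start of the path, and the saddle point has N4-H4 of length 1.48 Å at the transition state. N4-H4 at the transition state, 1.48 Å, is longer than N8-H8, 1.17 Å. At O10, the product has an H4-O10 separation of 1.00 Å in the path's last minimum. H4-O10 in the transition state, 1.09 Å, is shorter than O2-H8, 1.34 Å. The blind forecast of 1.45 Å for H4-O10 at the transition state came out 0.36 Å too long. The potential was trained to match ωB97M-V with def2-TZVPD. The energy of the saddle point was lowered by three tenths of a kcal/mol, a correction fitted to DFT on like steps. The electronic energies contain no zero-point energy, and a hydrogen moves in this step. The drawing leaves out a hydrogen bond from a hydrogen on nitrogen of the substrate to a carbonyl oxygen of the substrate, present at all three points.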